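`Cl/[CH:2]=[CH:8]\[CH:1]=[CH2:4].COC(=O)[CH:6]=[CH2:9]`

Two bonds have to be made: C4-C9 forms and C2-C6 forms. None has to be broken outright. In the drawn structures C4-C1, C8-C2 and C9-C6 each drop to a single bond, and C1-C8 rises to a double bond.

Who brings which atoms? The diene `Cl/[CH:2]=[CH:8]\[CH:1]=[CH2:4]` carries the chlorine on C2 and has a plain methylene end at C4. The alkene `COC(=O)[CH:6]=[CH2:9]` carries the methyl ester group on C6 and has its methylene end at C9. The methylene ends meet each other, and the two substituted carbons meet each other. The product is `COC(=O)[C@H:6]1[C@@H:2](Cl)[CH:8]=[CH:1][CH2:4][CH2:9]1`, a cyclohexene with chlorine and ester on neighbouring ring carbons.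

What shape does the saddle point take? In the optimised structure the reacting atoms form a ring of six atoms, the diene is s-cis, and the approach is exo. This geometry and the minima on both sides were optimised at B3LYP-D3(BJ)/def2-SVP; every other level named below is a single point on those structures.

How high is the barrier at the level of the geometries? A convention comes before the answer: unless something else is named, an energy here is an electronic energy at B3LYP-D3(BJ)/def2-SVP in the gas phase, and a barrier is counted from the separated molecules. The calculation finds a 16.7 kcal/mol barrier in electronic energy above the separated molecules at B3LYP-D3(BJ)/def2-SVP in the gas phase. Across the step it gives a -47.1 kcal/mol reaction energy in electronic energy between the separate, relaxed molecules of the two sides at B3LYP-D3(BJ)/def2-SVP in the gas phase.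

What does the level with the same basis set but a different name give? The single points yield a 27.4 kcal/mol barrier in electronic energy above the separated molecules at B3LYP/def2-SVP//B3LYP-D3(BJ)/def2-SVP in the gas phase. Set against the starting value, in electronic energy in the gas phase, the change from B3LYP-D3(BJ)/def2-SVP to B3LYP/def2-SVP//B3LYP-D3(BJ)/def2-SVP raises the barrier, counted from the separated molecules, by 10.7 kcal/mol.

What comes out with the other basis set? Here the saddle point stands at a 21.3 kcal/mol barrier in electronic energy above the separated molecules at B3LYP-D3(BJ)/def2-TZVP//B3LYP-D3(BJ)/def2-SVP in the gas phase. As for the shift, in electronic energy in the gas phase, the change from B3LYP-D3(BJ)/def2-SVP to B3LYP-D3(BJ)/def2-TZVP//B3LYP-D3(BJ)/def2-SVP raises the barrier, counted from the separated molecules, by 4.6 kcal/mol.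

And the next name in the series? This level returns a 21.2 kcal/mol barrier in electronic energy above the separated molecules at M06-2X/6-311+G(d,p)//B3LYP-D3(BJ)/def2-SVP in the gas phase, and in electronic energy in the gas phase, the change from B3LYP-D3(BJ)/def2-SVP to M06-2X/6-311+G(d,p)//B3LYP-D3(BJ)/def2-SVP raises the barrier, counted from the separated molecules, by 4.5 kcal/mol. With its other basis set, in electronic energy in the gas phase, the change from B3LYP-D3(BJ)/def2-SVP to M06-2X/def2-TZVP//B3LYP-D3(BJ)/def2-SVP raises the barrier, counted from the separated molecules, by 6.6 kcal/mol.

Which level remains? For the one still open, in electronic energy in the gas phase, the change from B3LYP-D3(BJ)/def2-SVP to PBE0-D3(BJ)/def2-TZVP//B3LYP-D3(BJ)/def2-SVP raises the barrier, counted from the separated molecules, by 2.0 kcal/mol.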